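`C[C@@H:5]1[CH:9]=[C:4](C(=O)C(F)(F)F)[CH2:6][N:7]=[N:2]1>>C/[CH:5]=[CH:9]\[C:4](C(=O)C(F)(F)F)=[CH2:6].[N:7]#[N:2]`

`C[C@@H:5]1[CH:9]=[C:4](c2ccc(F)cc2)[CH2:6][N:7]=[N:2]1>>C/[CH:5]=[CH:9]\[C:4](c1ccc(F)cc1)=[CH2:6].[N:7]#[N:2]`

As drawn, from left to right, either reaction is a retro-Diels-Alder loss of dinitrogen from a 3,6-dihydropyridazine to a diene.

The single change between the two structures is the group on C4: the trifluoroacetyl member carries a trifluoroacetyl group there, the 4-fluorophenyl member a 4-fluorophenyl group. Everything else is drawn alike. Each molecule is a six-membered ring of four carbons and two nitrogens. Going round it, C5 bears a methyl group and is bonded to N2; N2 is double-bonded to N7; N7 is bonded to the methylene carbon C6; C6 is bonded to C4; C4 is double-bonded to C9; and C9 is bonded to C5. In both reactions two bonds break, C5-N2 and C6-N7. C5-C9 rises to a double bond, C4-C6 rises to a double bond, and C9-C4 drops to a single bond. N7-N2 rises to a triple bond. The changed group hangs on C4, which stands at neither end of a breaking bond: C4 is next to C6, one end of C6-N7. The products of each reaction are dinitrogen, made of N7 and N2, and an open-chain diene with the methyl group on C5, the changed group on C4 and C6 as its methylene end.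

The energies in both media rest on the geometries optimised in the gas phase; a gap is called only where it is larger than 1.0 kcal/mol; the barriers are given in electronic energy, all of them at B3LYP-D3(BJ)/def2-SVP; the zero of both barriers is the reactant at its lowest located minimum.

The trifluoroacetyl member's barrier stands at 12.0 kcal/mol and the 4-fluorophenyl member's at 14.4 kcal/mol in the gas phase; the gap is 2.4 kcal/mol, and the lower barrier is the trifluoroacetyl member's.

In a conductor-like polarizable continuum model of acetonitrile the barrier is 14.0 kcal/mol for the trifluoroacetyl member and 16.6 kcal/mol for the 4-fluorophenyl member: the trifluoroacetyl member has the lower barrier, by 2.6 kcal/mol.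

Between the gas phase and the conductor-like model of acetonitrile the two barriers move by +2.0 kcal/mol (the trifluoroacetyl member) and +2.2 kcal/mol (the 4-fluorophenyl member); the gap between the two, counted as the 4-fluorophenyl member's barrier less the trifluoroacetyl member's, changes from +2.4 kcal/mol to +2.6 kcal/mol, by 0.2 kcal/mol.

For the 315 pairs counted in this class, which 253 reactions make up, the median size of a barrier's move is 1.9 kcal/mol, that of a gap's move 0.4 kcal/mol; 0.8 kcal/mol or less is the move of eight gaps in ten; among the 144 pairs with a called gap in the gas phase the order is the same in the conductor-like model of acetonitrile for 124, the other way round for 1 and too close to call for 19; this pair is one of those counted.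

Where a further pair of the class comes in, carry the gap over from the gas phase to the conductor-like model of acetonitrile unchanged and allow 0.8 kcal/mol, which covers eight cases of ten; a single barrier is another matter: its median move, 1.9 kcal/mol, is at least twice the gap's, 0.4 kcal/mol; these numbers are on the change of medium alone, not on how true the continuum model is.

The gap of this pair moves by 0.2 kcal/mol, which lies within the 0.8 kcal/mol that covers eight cases of ten; and the order stands: the lower barrier is the trifluoroacetyl member's in the gas phase and in the conductor-like model of acetonitrile.

How often such an estimate holds was counted on some computed cases of the class; for further cases it may hold less often.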